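The forecaster begins from the drawing, and so do we: `CO/[CH:8]=[CH:5]/[CH:7]=[CH2:9].COC(=O)[C:4]#[C:6]C>>COC(=O)[C:4]1=[C:6](C)[CH2:9][CH:7]=[CH:5][C@H:8]1OC`. The forecaster thought that the linear triple bond between C4 and C6 would have to bend toward a planar geometry at the transition state, so this alkyne should be a poorer reactant than a comparable alkene. Partner A is `[CH2:9]=[CH:7]/[CH:5]=[CH:8]/OC`, which bears C5, C7, C8 and C9, and partner B is `C[C:6]#[C:4]C(=O)OC`, which bears C4 and C6. The methoxy group stands on C8, the ester group on C4 and the methyl group on C6, and C9 is a methylene end. Two bonds must form, C9-C6 and C8-C4, and these close a six-membered ring in the product.

The forecaster reasoned that the methyl group on C6 would add mild electron donation and blunt the activation by the ester group. It reasoned that the methoxy group on C8 would raise the highest occupied orbital and put the largest coefficient of that orbital on C9. It expected the ester group to put the largest unoccupied-orbital coefficient on C6. The forecaster concluded that C9-C6 should be the shorter of the two forming bonds at the transition state, and that C8-C4 between the two substituted carbons should be longer. The forecaster reasoned that bringing two molecules together would carry a large entropic penalty. It expected the cost of distorting the alkyne to add to this, and it reasoned that the electronic match of the two partners would offset part of that cost. The forecaster judged that both forming bonds would still be beyond their final lengths and the alkyne only partly bent, so it pictured an early transition state.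

Now we turn to the calculation. As drawn, from left to right, this step is a Diels-Alder reaction with an alkyne as the dienophile. Turning an acyl group about its bond to the alkyne carbon can give more than one saddle point, and only one of them is given here, so its barrier is not shown to be the lowest; in a check of twelve reactions of ester and ketone alkynes (b3lyp-d3bj with def2-svp, three starts each, one group turned) two or three were found, the next about as high as the lowest on ten.

We take the geometry first and keep our eyes on the two carbon ends. The optimised saddle point carries a single imaginary frequency of 401i cm-1. The path has a single stage. Look at the methylene end: the optimised structure has C9-C6 at 2.07 Å at the transition state. The forecast of 2.12 Å for C9-C6 was 0.05 Å too long, which counts as a hit. The other new bond joins the carbon with the methoxy group to the carbon with the ester group, and here the calculation has C8-C4 at 2.53 Å. The forecast of 2.42 Å for C8-C4 was 0.11 Å too short, which counts as a hit. For scale, the path ends with C9-C6 at 1.51 Å at the product end of the path and C8-C4 at 1.52 Å.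

Lengths are one ruler, and bond orders are another. To follow the bonds by order, note that the bond orders are of Wiberg's kind, in the IAO basis and the charges are IAO charges, at B3LYP-D3(BJ)/def2-SVP. The saddle point shows a bond order of 0.41 for C9-C6 at the transition state and a bond order of 0.18 for C8-C4. C9-C6 has made 40% of its change in bond order, and C8-C4 has made 18% of its change in bond order. Along the chain of partner A we find a bond order of 1.36 for C7-C5, a bond order of 1.47 for C9-C7 and a bond order of 1.47 for C5-C8. Between the alkyne carbons we read a bond order of 2.35 for C6-C4. On average the two forming bonds stand at 29% of their change in bond order. The two forming bonds come with a synchronicity of 0.62 at the transition state. The blind forecast that the transition state would be early holds: this is an early transition state.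

Now the energies. For these, the level is ωB97M-V/def2-TZVP//B3LYP-D3(BJ)/def2-SVP in the gas phase, the energies are given in free energy (low modes after Grimme, 1 atm) and a barrier is counted from the separated molecules, unless something else is named. We start with the two distortions and what the partners give back to each other. The 16.0 kcal/mol of electronic energy to distort partner A, the 15.2 kcal/mol of electronic energy to distort partner B and the electronic interaction energy of -19.3 kcal/mol between them add up to the barrier of 11.9 kcal/mol in electronic energy above the separated molecules at B3LYP-D3(BJ)/def2-SVP in the gas phase. The step as drawn comes with a reaction energy that comes to -40.7 kcal/mol between the separate, relaxed molecules of the two sides, in free energy (low modes after Grimme, 1 atm) at ωB97M-V/def2-TZVP//B3LYP-D3(BJ)/def2-SVP in the gas phase. The path to the summit has a barrier that comes to 34.9 kcal/mol above the separated molecules, in free energy (low modes after Grimme, 1 atm) at ωB97M-V/def2-TZVP//B3LYP-D3(BJ)/def2-SVP in the gas phase. The blind forecast of 28.0 kcal/mol for the barrier in free energy (low modes after Grimme, 1 atm) above the separated molecules at ωB97M-V/def2-TZVP//B3LYP-D3(BJ)/def2-SVP in the gas phase was 6.9 kcal/mol too low.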